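Which atoms join in this step, and what stands on each side of it?

Start with the groups drawn on the reacting atoms of `CC(=O)[N-:6]/[N+:7](C)=[N:8]/C.C/[CH:9]=[CH:1]/CC#N>>CC(=O)[N:6]1[N:7](C)[N:8](C)[C@H:9](C)[C@H:1]1CC#N`. The step drawn here, read from left to right, is a 1,3-dipolar cycloaddition of an azimine to an alkene.

On the left, the azimine `C/[N:8]=[N+:7](\C)[N-:6]C(C)=O` is an open chain of three nitrogens. N6, at one end, carries an acetyl group and the formal negative charge. N7, in the middle, carries a methyl group and the formal positive charge. N8, at the other end, carries a methyl group and is joined to N7 by a double bond. Beside it stands the alkene `C/[CH:9]=[CH:1]/CC#N`, with C9-C1 drawn as a trans double bond. C9 carries a methyl group and one hydrogen. C1 carries one hydrogen and a methylene that bears the cyano group.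

On the right stands one molecule, `CC(=O)[N:6]1[C@H:1](CC#N)[C@@H:9](C)[N:8](C)[N:7]1C`, a saturated ring of five atoms that runs N6, N7, N8, C9, C1 and has no formal charges. The new bonds are N8-C9 and N6-C1. N8-N7 drops to a single bond, and C9-C1 drops to a single bond. C9 and C1 are drawn as stereocentres in the product.

Electronic energies in the gas phase are used throughout; by reaction energy is meant the difference between the separate, relaxed molecules of the two sides; both levels are run on one set of geometries, from B3LYP-D3(BJ)/def2-SVP. At B3LYP-D3(BJ)/def2-SVP this step's reaction energy is -48.5 kcal/mol; at B3LYP-D3(BJ)/def2-TZVP it is -37.8 kcal/mol; that is a shift of +10.7 kcal/mol. Over 232 counted steps of this class, the median shift is +10.0 kcal/mol, with eight of ten between +8.5 kcal/mol and +11.5 kcal/mol; this step, one of those counted, lies inside that span. On a further step of the class, the class's rule gives its reaction energy at B3LYP-D3(BJ)/def2-TZVP as the one at B3LYP-D3(BJ)/def2-SVP plus 10.0 kcal/mol; the margin is 1.5 kcal/mol, as far as that span reaches from the median; what the margin covers is the shift's spread among the counted steps, not the error of either level. Applied to this step, the rule turns -48.5 kcal/mol into -38.5 kcal/mol (plus 10.0 kcal/mol), where B3LYP-D3(BJ)/def2-TZVP gives -37.8 kcal/mol; 0.7 kcal/mol apart, inside the margin. On the same geometries the more reliable ωB97M-V/def2-TZVP gives this step a reaction energy of -49.3 kcal/mol.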